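We start from the bonds that have to be made and broken in `O=C1CC/[N+:9](=[CH:8]/C2CC2)[N-:6]1.C[N:5]=[CH2:4]>>C[N:5]1[C@@H:8](C2CC2)[N:9]2CCC(=O)[N:6]2[CH2:4]1`. Two new bonds have to form: C8-N5 forms, and N6-C4 forms. On the left of the board, C8 carries the cyclopropyl group and a hydrogen, and it is doubly bonded to N9. N9 has a positive formal charge, and N6 beside it has a negative one. These two nitrogens sit in a five-membered ring with the carbonyl carbon and two methylene groups. In the smaller molecule, N5 carries a methyl group and C4 is a methylene end. Let us follow the double bonds as well. C8-N9 drops to a single bond. N5-C4 drops to a single bond. The product keeps the first ring and gains a second five-membered ring, made of N5, C8, N9, N6 and C4, and the two rings share N6 and N9.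

As drawn, from left to right, this step is a 1,3-dipolar cycloaddition of an azomethine imine to an imine.

The saddle point between these structures has the exo shape. It and the minima on both sides are optimised at B3LYP-D3(BJ)/def2-SVP, in the gas phase. Every other level we bring in is a single point on those geometries. So we have some questions to put on the board. How high is this saddle point above the two separated molecules? How far does that number differ from level to level? And what energy separates the two sides of the step at each level?

The setting, unless another is named: electronic energy, B3LYP-D3(BJ)/def2-SVP, the gas phase, with a barrier measured from the separated molecules.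

We take the shifts before the barriers. Our starting point is the level that keeps the name of its functional and changes the basis set. Going from B3LYP-D3(BJ)/def2-SVP to B3LYP-D3(BJ)/6-31G(d)//B3LYP-D3(BJ)/def2-SVP, in electronic energy in the gas phase, moves the barrier, counted from the separated molecules, by 0.3 kcal/mol: the two values count as about the same. Now we change both parts of the name. Going from B3LYP-D3(BJ)/def2-SVP to M06-2X/6-311+G(d,p)//B3LYP-D3(BJ)/def2-SVP, in electronic energy in the gas phase, raises the barrier, counted from the separated molecules, by 1.3 kcal/mol. One more functional remains on the board, with a basis set of its own. Going from B3LYP-D3(BJ)/def2-SVP to ωB97M-V/def2-TZVP//B3LYP-D3(BJ)/def2-SVP, in electronic energy in the gas phase, raises the barrier, counted from the separated molecules, by 2.2 kcal/mol.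

Now we write down the barriers themselves, in that same order of levels, with the geometry's own level at the head. In the calculation, with the saddle point and the minima on both sides kept as optimised at B3LYP-D3(BJ)/def2-SVP, the barrier in electronic energy above the separated molecules in the gas phase comes to 12.9 kcal/mol at B3LYP-D3(BJ)/def2-SVP, 13.2 kcal/mol at B3LYP-D3(BJ)/6-31G(d), 14.2 kcal/mol at M06-2X/6-311+G(d,p) and 15.1 kcal/mol at ωB97M-V/def2-TZVP.

That leaves the two ends of the step, the separated reactants and the bicyclic product. At the geometry's own level, the calculation has a -30.3 kcal/mol reaction energy between the separate, relaxed molecules of the two sides, in electronic energy at B3LYP-D3(BJ)/def2-SVP in the gas phase. Next on the board we write a -27.7 kcal/mol reaction energy between the separate, relaxed molecules of the two sides, in electronic energy at B3LYP-D3(BJ)/6-31G(d)//B3LYP-D3(BJ)/def2-SVP in the gas phase. The third level gives us a -33.2 kcal/mol reaction energy between the separate, relaxed molecules of the two sides, in electronic energy at M06-2X/6-311+G(d,p)//B3LYP-D3(BJ)/def2-SVP in the gas phase. The fourth level brings us to a -33.3 kcal/mol reaction energy between the separate, relaxed molecules of the two sides, in electronic energy at ωB97M-V/def2-TZVP//B3LYP-D3(BJ)/def2-SVP in the gas phase.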